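In `[CH:9]#[N+:5][NH-:8].CO/[CH:2]=[CH:7]/[N+](=O)[O-]>>CO[C@H:2]1[NH:8][N:5]=[CH:9][C@@H:7]1[N+](=O)[O-]`, the bonds to be made are C9-C7 and N8-C2, and the drawing shows none that breaks. As drawn, from left to right, this step is a 1,3-dipolar cycloaddition of a nitrile imine to an alkene.

What does the nitrile imine bring to the step? Its chain of heavy atoms runs C9, N5, N8. C9 bears one hydrogen and is joined to N5 by a triple bond. N5 bears no hydrogen and carries a formal positive charge. N8 bears one hydrogen and carries a formal negative charge. The two ends of this chain, C9 and N8, are the atoms that take up the new bonds.

What does the alkene bring? Its carbons C2 and C7 are joined by a double bond, and each bears one hydrogen. C2 carries a methoxy group, C7 a nitro group, and the two groups are drawn trans across the double bond.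

Which atom meets which? C9 bonds to C7, the carbon with the nitro group. N8 bonds to C2, the carbon with the methoxy group.

What becomes of the bonds already present? C7-C2 drops to a single bond. C9-N5 is drawn as a triple bond in the nitrile imine and as a double bond in the product. N5-N8 is drawn as a single bond on both sides. The formal charges on N5 and N8 are absent from the product, and those of the nitro group stand on both sides.

What is new in the product? A five-membered ring of C2, N8, N5, C9 and C7 has appeared, and C2 and C7 are now stereocentres, each drawn with a defined configuration.

The geometries come from B3LYP-D3(BJ)/def2-SVP; the barriers, electronic energies in the gas phase, count from the separated molecules. At B3LYP-D3(BJ)/def2-SVP this step's barrier is 2.5 kcal/mol, at ωB97M-V/def2-TZVP 5.5 kcal/mol: a move by +3.0 kcal/mol. Its class, 173 steps computed alike, has a median of +3.7 kcal/mol for that change, with eight of ten from +3.0 kcal/mol to +5.3 kcal/mol: this step lies at the lower edge of that span. Add the class's median to a barrier at B3LYP-D3(BJ)/def2-SVP: in eight of ten or more of these steps the sum lay within 1.6 kcal/mol of the barrier at ωB97M-V/def2-TZVP; on a next step of the class allow for as much. On this step itself 2.5 kcal/mol with the median added gives 6.2 kcal/mol, 0.7 kcal/mol from the 5.5 kcal/mol at ωB97M-V/def2-TZVP: within that allowance.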